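For `N#CCC/[C:1]([CH2:2]CC#N)=[O+:3]/[O-:4]>>N#CCC/[C:1](=[CH:2]\CC#N)[O:3][OH:4]`, the bonds to make and break: H2-O4 forms and H2-C2 breaks. As drawn, from left to right, this step is a 1,4-shift of a hydrogen from the syn alkyl group of a carbonyl oxide to its end oxygen.

Notes to self on the left side: this is a carbonyl oxide, neutral overall, with a formal plus on O3 and a formal minus on the end oxygen O4. C1 is double-bonded to O3, and O3 is bonded to O4. C1 also carries two identical chains, each made of two methylene units capped by a cyano group. C2 is the methylene carbon of one chain, attached directly to C1. It bears two hydrogens, one of them H2, plus a cyanomethyl group.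

Right side: an alkenyl hydroperoxide with no formal charges. H2 passes from C2 to O4, which becomes the hydroxyl end of the peroxide unit. C2-C1 rises to a double bond, and C1-O3 drops to a single bond. O3 now has two single bonds, one to C1 and one to O4. C1 bears O3 and the other cyanoethyl chain beside its alkene partner C2. C2 has one hydrogen and the cyanomethyl group.

All energies are electronic energies in the gas phase; only the level of the energy changes: the geometries are those of B3LYP-D3(BJ)/def2-SVP; each reaction energy is taken between the reactant and the product, each at its lowest located minimum. At M06-2X/def2-TZVP this step's reaction energy is -21.2 kcal/mol; at ωB97M-V/def2-TZVP it is -19.4 kcal/mol: the reaction energy shifts by +1.8 kcal/mol. For this class (62 counted steps), the median shift is +1.7 kcal/mol and eight of ten fall between +1.3 kcal/mol and +2.2 kcal/mol; among those counted, this step lies inside that span. For a further step in this class, the class's rule gives its reaction energy at ωB97M-V/def2-TZVP as the one at M06-2X/def2-TZVP plus 1.7 kcal/mol, allowing 0.5 kcal/mol (how far the span above reaches from its median); it is the shift's spread that the margin measures: how near either level comes to the true value is another matter. For this step the rule yields -21.2 kcal/mol plus 1.7 kcal/mol, that is -19.5 kcal/mol, against -19.4 kcal/mol at ωB97M-V/def2-TZVP, 0.1 kcal/mol away, inside the margin.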